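`CCC(=O)c1ccc([C:6]#[N+:8][S-:1])cc1.Cl[C:4]#[CH:3]`

Groups on the reacting atoms, as drawn. C6 carries a benzene ring, and that ring has a propanoyl group at the position para to C6. The propanoyl group is a ketone: its carbonyl carbon sits directly on the ring and has an ethyl chain on its other side. C6 is triple-bonded to N8, and N8 carries S1. Formal charges: plus on N8, minus on S1. N8 and S1 have no other substituents. The whole molecule is `CCC(=O)c1ccc([C:6]#[N+:8][S-:1])cc1`.

The partner is chloroacetylene, `Cl[C:4]#[CH:3]`: two carbons joined by a triple bond, with a chlorine on C4 and a hydrogen on C3. That is all there is to it, with the chlorine directly on a reacting carbon.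

Now the reaction itself, `CCC(=O)c1ccc([C:6]#[N+:8][S-:1])cc1.Cl[C:4]#[CH:3]>>CCC(=O)c1ccc(-[c:6]2[n:8][s:1][c:4](Cl)[cH:3]2)cc1`. C6-C3 forms and S1-C4 forms in the same step, which joins the hydrogen-bearing alkyne carbon to the aryl-bearing carbon and the chlorine-bearing alkyne carbon to the sulfur. C6-N8 and C3-C4, both triple bonds in the reactants as drawn, end up as ring bonds of the product.

The product is `CCC(=O)c1ccc(-[c:6]2[cH:3][c:4](Cl)[s:1][n:8]2)cc1`, an isothiazole: a five-membered ring of one sulfur, one nitrogen and three carbons, with no formal charges left. Going round it: S1, N8, C6, C3, C4, then back to S1. Sulfur and nitrogen stay attached to each other. The chlorine stays on C4, now next to S1. The hydrogen stays on C3, the ring position between the two substituted carbons. The benzene ring stays on C6, next to N8, and the propanoyl group keeps its para position on that benzene ring, untouched by the bond changes.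

41 reactions that we have computed ourselves make up a card of this reaction's class: each, as drawn, a 1,3-dipolar cycloaddition of a nitrile sulfide to an alkyne, each with a path that joins its two ends; all of them are computed here along the path that bonds the substituted carbon of the alkyne to the sulfur end of the dipole, and pair a nitrile sulfide with a terminal alkyne; of this reaction the same holds, and the card was counted without it. The level is ωB97M-V/def2-TZVP//B3LYP-D3(BJ)/def2-SVP in the gas phase, the energies are electronic, and a barrier counts from the separated molecules. From 5.6 kcal/mol to 11.5 kcal/mol run the middle eight tenths of the card's barriers; their median, 8.4 kcal/mol, is what the card estimates for this reaction. Tried on its own members, each left out in turn, the median of the others misses the calculated barrier by 1.9 kcal/mol on the mean; 44% of these estimates lie within two kcal/mol. This reaction's calculated barrier is 12.3 kcal/mol. That lies over the upper end of the span of the card's middle eight tenths. The estimate came out 3.9 kcal/mol too low, a miss larger than the card's mean error of 1.9 kcal/mol. At the saddle point, C6-C3: between 2.16 Å and 2.36 Å in eight of ten of the card's reactions, 2.24 Å in their median, which is the estimate, 2.31 Å in the calculation, 0.07 Å apart; S1-C4: between 2.71 Å and 3.32 Å in eight of ten of the card's reactions, 2.85 Å in their median, which is the estimate, 2.78 Å in the calculation, 0.07 Å apart. Of the two forming bonds, estimate and calculation have the same one as the longer: S1-C4. Judged by how far the bond changes have come, the transition state is early.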